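Which end of `CC[C:1]#[N+:5][N-:3]C` bonds to which carbon of `[CH:7]#[C:4]OC`, and what does the calculation say about the two ways round?

Let us take it slowly, starting from the drawing. In the dipole, C1 carries the ethyl group and is triple-bonded to N5, which bears the formal positive charge. N3 is attached to N5, and it bears the formal negative charge and the methyl group. In the other molecule, C4 carries the methoxy group, and C7, its partner in the triple bond, carries a hydrogen. So C1 and N3 are the two ends of the dipole, and each can reach either carbon of the triple bond.

That gives a fork with two paths. On the substituted carbon at nitrogen path, C1-C7 forms and N3-C4 forms, which puts the methoxy-bearing carbon beside N3: `CC[C:1]#[N+:5][N-:3]C.CO[C:4]#[CH:7]>>CC[c:1]1[n:5][n:3](C)[c:4](OC)[cH:7]1`. On the substituted carbon at carbon path, C1-C4 forms and N3-C7 forms, which puts the methoxy-bearing carbon beside C1: `CC[C:1]#[N+:5][N-:3]C.CO[C:4]#[CH:7]>>CC[c:1]1[n:5][n:3](C)[cH:7][c:4]1OC`. Each product is a five-membered ring, and the two differ in where the methoxy group stands.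

A forecaster looked at these structures before any calculation. The forecaster reasoned that the oxygen lone pair would push density to C7 at the far end of the triple bond. It reasoned that C7 would then be the nucleophilic carbon and C4 the electrophilic one. The forecaster thought that C1 would be the electrophilic end of the dipole and N3 the nucleophilic end. The forecaster judged that the other pairing would oppose the polarization of both partners. The forecaster expected that the substituted carbon at nitrogen path would have the lower barrier.

Now the barriers themselves. Barriers are counted from the separated molecules; unless something else is named they are given in electronic energy, in the gas phase, at ωB97M-V/def2-TZVP//B3LYP-D3(BJ)/def2-SVP. The blind forecast that the substituted carbon at nitrogen path would have the lower barrier does not hold: the barrier in electronic energy above the separated molecules at ωB97M-V/def2-TZVP//B3LYP-D3(BJ)/def2-SVP in the gas phase on the substituted carbon at carbon path, 6.8 kcal/mol, and that on the substituted carbon at nitrogen path, 7.4 kcal/mol, are about the same.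

How far have the new bonds come at each transition state? By bond order is meant the Wiberg bond order in the IAO basis, by charge the IAO charge, at B3LYP-D3(BJ)/def2-SVP. Start with the path that joins the methoxy-bearing carbon to nitrogen: C1-C7 has made 16% of its change in bond order at the transition state of the substituted carbon at nitrogen path, and N3-C4 has made 13% of its change in bond order. C1-C7 and N3-C4 are about equally far along at the transition state of the substituted carbon at nitrogen path. Now the other path: C1-C4 has made 16% of its change in bond order at the transition state of the substituted carbon at carbon path, and N3-C7 has made 12% of its change in bond order. C1-C4 and N3-C7 are about equally far along at the transition state of the substituted carbon at carbon path. For the position of the saddle points, the transition state is early in both paths.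

Set the two barriers next to each other and ask what separates them. In the calculation, the barrier in electronic energy above the separated molecules at ωB97M-V/def2-TZVP//B3LYP-D3(BJ)/def2-SVP in the gas phase of the substituted carbon at nitrogen path and that of the substituted carbon at carbon path lie 0.6 kcal/mol apart, which counts as about the same. The substituted carbon at carbon path and the substituted carbon at nitrogen path lie too close to name a winner.

Where do the two transition states differ in charge? Begin with the carbon end of the dipole: the charge on C1 at the transition state of the substituted carbon at carbon path, 0.03 e, and that at the transition state of the substituted carbon at nitrogen path, 0.04 e, are about the same. At the nitrogen end, the charge on N3 at the transition state of the substituted carbon at nitrogen path, -0.27 e, is more negative than that at the transition state of the substituted carbon at carbon path, -0.23 e. Then come the two carbons of the triple bond, one path at a time. The structure on the substituted carbon at nitrogen path has C4 with a charge of 0.15 e at the transition state of the substituted carbon at nitrogen path and C7 with a charge of -0.34 e. Its counterpart has C4 with a charge of 0.12 e at the transition state of the substituted carbon at carbon path and C7 with a charge of -0.33 e.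

Beyond the transition states lie the two ring products, and we can ask how they compare. The reaction energy in electronic energy between the separate, relaxed molecules of the two sides at ωB97M-V/def2-TZVP//B3LYP-D3(BJ)/def2-SVP in the gas phase on the substituted carbon at carbon path, -117.0 kcal/mol, is higher than that on the substituted carbon at nitrogen path, -121.6 kcal/mol.

One final comparison puts the barriers side by side once more, this time from the geometry calculation itself: the barrier in electronic energy above the separated molecules at B3LYP-D3(BJ)/def2-SVP in the gas phase on the substituted carbon at carbon path, 3.7 kcal/mol, and that on the substituted carbon at nitrogen path, 3.6 kcal/mol, are about the same.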